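`COC(=O)O[C:9](=[CH2:2])[CH2:1][N:5]=[N+:6]=[N-:8]`

C9 carries the oxygen of a methyl carbonate group and is the middle carbon of a three-carbon unit. On one side of it lies the methylene end C2, joined to C9 by a double bond. On the other side lies C1, which bears the azide group through N5, with N6 in the middle of that group and N8 at its free end. The reaction as drawn is `COC(=O)O[C:9](=[CH2:2])[CH2:1][N:5]=[N+:6]=[N-:8]>>COC(=O)O[C:9]([CH2:2][N:8]=[N+:6]=[N-:5])=[CH2:1]`. What has to change to get from one side to the other? N8-C2 forms and N5-C1 breaks. C1-C9 rises to a double bond, and C9-C2 drops to a single bond. The carbonate group stays on C9, its link drawn alike on both sides.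

As drawn, from left to right, this step is a [3,3]-sigmatropic shift of an allylic azide (Winstein rearrangement). The molecules on the two sides of this step are the same, though atoms have changed places: the step is degenerate.

A careful reader asks what stands behind any barrier quoted for this step, and the geometry comes into that question straight away. The saddle point and the minima on both sides were optimised at B3LYP-D3(BJ)/def2-SVP in gas phase, and every other level here is a single point on those geometries. How high is the barrier, and how much does that number depend on the level written beside it? What follows is electronic energy at B3LYP-D3(BJ)/def2-SVP in the gas phase, with each barrier counted from the reactant at its lowest located minimum, wherever nothing else is named.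

Four other levels have to be put to the test, one at a time. With the basis set left in place, set against B3LYP-D3(BJ)/def2-SVP, B3LYP/def2-SVP//B3LYP-D3(BJ)/def2-SVP moves the barrier, counted from the reactant at its lowest located minimum, by 0.3 kcal/mol: the two values count as about the same; both barriers are in electronic energy in the gas phase. What does a change of basis set do on this saddle point? Here, set against B3LYP-D3(BJ)/def2-SVP, B3LYP-D3(BJ)/6-31G(d)//B3LYP-D3(BJ)/def2-SVP lowers the barrier, counted from the reactant at its lowest located minimum, by 3.4 kcal/mol; both barriers are in electronic energy in the gas phase. The two remaining levels differ in functional and in basis set alike. For the first of them, set against B3LYP-D3(BJ)/def2-SVP, PBE0-D3(BJ)/def2-TZVP//B3LYP-D3(BJ)/def2-SVP moves the barrier, counted from the reactant at its lowest located minimum, by 1.0 kcal/mol: the two values count as about the same; both barriers are in electronic energy in the gas phase. For the second, set against B3LYP-D3(BJ)/def2-SVP, ωB97X-D/def2-TZVP//B3LYP-D3(BJ)/def2-SVP raises the barrier, counted from the reactant at its lowest located minimum, by 2.5 kcal/mol; both barriers are in electronic energy in the gas phase.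

Shifts alone leave open where each number stands, so what are the barriers themselves? The barrier in electronic energy above the reactant at its lowest located minimum in the gas phase, always with the saddle point and the minima on both sides as optimised at B3LYP-D3(BJ)/def2-SVP, comes to 28.0 kcal/mol at B3LYP-D3(BJ)/def2-SVP, 28.3 kcal/mol at B3LYP/def2-SVP, 24.6 kcal/mol at B3LYP-D3(BJ)/6-31G(d), 27.0 kcal/mol at PBE0-D3(BJ)/def2-TZVP and 30.5 kcal/mol at ωB97X-D/def2-TZVP.

One question remains: what separates the two ends of the step in energy? The calculation gives a 0.0 kcal/mol reaction energy in electronic energy between the reactant and the product, each at its lowest located minimum at B3LYP-D3(BJ)/def2-SVP in the gas phase. Beside it stand a 0.0 kcal/mol reaction energy in electronic energy between the reactant and the product, each at its lowest located minimum at B3LYP/def2-SVP//B3LYP-D3(BJ)/def2-SVP in the gas phase and a 0.0 kcal/mol reaction energy in electronic energy between the reactant and the product, each at its lowest located minimum at B3LYP-D3(BJ)/6-31G(d)//B3LYP-D3(BJ)/def2-SVP in the gas phase. Last come a 0.0 kcal/mol reaction energy in electronic energy between the reactant and the product, each at its lowest located minimum at PBE0-D3(BJ)/def2-TZVP//B3LYP-D3(BJ)/def2-SVP in the gas phase and a 0.0 kcal/mol reaction energy in electronic energy between the reactant and the product, each at its lowest located minimum at ωB97X-D/def2-TZVP//B3LYP-D3(BJ)/def2-SVP in the gas phase.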